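What could be known before any calculation? The forecaster saw the two drawn molecules, the list of bonds that change, and the level and medium asked for. It saw no length, no energy and no bond order. The reaction is `Cl[c:7]1o[cH:3][cH:8][cH:4]1.N#C/[CH:2]=[CH:6]/Cl>>N#C[C@H:2]1[C@@H:3]2O[C@@:7](Cl)([CH:4]=[CH:8]2)[C@@H:6]1Cl`, and partner A is `Cl[c:7]1[cH:4][cH:8][cH:3]o1`, which bears C3, C4, C7 and C8, and partner B is `N#C/[CH:2]=[CH:6]/Cl`, which bears C2 and C6. In partner A the chlorine stands on C7, next to the ring oxygen, while C3 on the other side of that oxygen bears only hydrogen. In partner B the cyano group stands on C2 and the chlorine on C6. C7-C6 forms and C3-C2 forms, so a new ring closes across the five-membered ring, whose oxygen becomes a bridge in the product `N#C[C@@H:2]1[C@@H:6](Cl)[C@:7]2(Cl)[CH:4]=[CH:8][C@H:3]1O2`. C7-C4 and C8-C3 each drop to a single bond, C4-C8 rises to a double bond, and C6-C2 drops to a single bond. At the transition state the reacting atoms make up a ring of six, in the endo shape.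

How would somebody argue from that alone? The forecaster reasoned, mistakenly, that the cyano group would make C2 the end of partner B that is attacked most tightly, when that group in fact makes the far carbon, C6, the electrophilic end. It thought that the chlorine on C7 would leave that carbon a poorer attacker than the unsubstituted C3. The forecaster argued that joining two chlorine-bearing carbons would weaken the orbital match at C7-C6. C3-C2 was therefore expected at an ordinary distance for a forming bond, and C7-C6 was expected to be stretched out. On the barrier, the forecaster judged that the five-membered ring would be a reluctant partner, and it thought that the cyano group would help only moderately. The forecaster assumed that the reaction would release only a limited amount of energy, so it expected a transition state midway between the two sides.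

The geometry has to be known before anything else. What is the distance between the two chlorine-bearing carbons at the saddle point? The optimised structure has C7-C6 at 2.09 Å at the transition state. For this bond, the forecast of 2.55 Å for C7-C6 is 0.46 Å longer than the calculated value. And the other new bond? There the same structure shows C3-C2 at 2.17 Å. The forecast of 2.15 Å for C3-C2 is 0.02 Å shorter than the calculated value and counts as a hit.

A length alone does not tell how far a bond has come, and for that a measure must be agreed: bond orders are Wiberg bond orders in the IAO basis and charges are IAO charges, at B3LYP-D3(BJ)/def2-SVP. By that measure C7-C6 stands at 48% of its change in bond order at the transition state, and C3-C2 stands at 43% of its change in bond order. Across both, the two forming bonds have made 46% of their change in bond order on average. The calculation also assigns a synchronicity of 0.94 at the transition state, and along the path the bonds change in one stage. On where the saddle point lies between the two sides, the blind forecast that the transition state would be central holds: the transition state is central.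

Which way does charge move between the partners? The orbital energies speak to that: the gap from the HOMO of partner A to the LUMO of partner B at B3LYP-D3(BJ)/def2-SVP, 4.3 eV, is smaller than the gap from the HOMO of partner B to the LUMO of partner A at B3LYP-D3(BJ)/def2-SVP, 7.7 eV. At the saddle point partner A has given up 0.18 e of charge at the transition state.

Now the energies, and a sceptic asks at once on what footing they stand: the level is ωB97M-V/def2-TZVP//B3LYP-D3(BJ)/def2-SVP in the gas phase and the energies are given in electronic energy, unless something else is named; a barrier is counted from the separated molecules. What does bending each molecule into its saddle-point form cost? In the computed split, the 23.0 kcal/mol of electronic energy to distort partner A, the 17.6 kcal/mol of electronic energy to distort partner B and the electronic interaction energy of -22.6 kcal/mol between them add up to the barrier of 18.0 kcal/mol in electronic energy above the separated molecules at B3LYP-D3(BJ)/def2-SVP in the gas phase. How much does the answer depend on the method chosen? Another functional, with the small basis, yields a 14.4 kcal/mol barrier in electronic energy above the separated molecules at PBE0-D3(BJ)/def2-SVP//B3LYP-D3(BJ)/def2-SVP in the gas phase. A surrounding medium is the next thing to check: going from the gas phase to the SMD (solvation model based on density) continuum model of acetonitrile at B3LYP-D3(BJ)/def2-SVP, in electronic energy, lowers the barrier, counted from the separated molecules, by 1.2 kcal/mol. For the whole step the calculation returns a reaction energy in electronic energy between the separate, relaxed molecules of the two sides at ωB97M-V/def2-TZVP//B3LYP-D3(BJ)/def2-SVP in the gas phase that comes to -15.3 kcal/mol. What remains is the height of the climb itself, which comes out as a 21.0 kcal/mol barrier in electronic energy above the separated molecules at ωB97M-V/def2-TZVP//B3LYP-D3(BJ)/def2-SVP in the gas phase. Against that number, the blind forecast of 22.0 kcal/mol for the barrier in electronic energy above the separated molecules at ωB97M-V/def2-TZVP//B3LYP-D3(BJ)/def2-SVP in the gas phase lies 1.0 kcal/mol over the calculated value and counts as a hit.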